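Which bonds have to be made and which broken on the way across `CCOC(=O)[C:6](COC/[CH:1]=[CH:5]/[CH:2]=[CH2:3])=[CH2:4]>>CCOC(=O)[C@:6]12COC[C@@H:1]1[CH:5]=[CH:2][CH2:3][CH2:4]2`?

As drawn, from left to right, this step is an intramolecular Diels-Alder reaction.

Two bonds have to be made, C3-C4 and C1-C6. Nothing breaks outright: C5-C1, C3-C2 and C4-C6 each drops to a single bond, and C2-C5 rises to a double bond.

Now the two sides. The reactant is one open chain. At one end stands a diene, with a double bond between C1 and C5, a second between C2 and C3, and the single bond C2-C5 between them; C3 is a methylene end. The other double bond of interest joins C4, also a methylene end, to C6, which bears an ethyl ester group. A tether of three atoms, a methylene, an oxygen and a second methylene, links C6 to C1.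

The product is bicyclic. A six-membered carbocycle runs through C1, C5, C2, C3, C4 and C6, and its one double bond is C2-C5. A five-membered ring holds the tether's three atoms with C1 and C6, and the two rings share C1-C6. In the product, C6 carries the ester group, a tether methylene, C1 and C4; C1 carries one hydrogen, the other tether methylene, C5 and C6.

The comparison is of electronic energies in the gas phase; both levels are run on one set of geometries, from B3LYP-D3(BJ)/def2-SVP; a reaction energy is the difference between the reactant and the product, each at its lowest located minimum.

At B3LYP-D3(BJ)/def2-SVP this step's reaction energy is -28.5 kcal/mol; at ωB97M-V/def2-TZVP it is -32.8 kcal/mol; that is a shift of -4.3 kcal/mol.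

For this class (360 counted steps), shifts run from -4.9 kcal/mol to -2.0 kcal/mol in eight cases of ten, with a median of -3.7 kcal/mol; this step is among those counted and lies inside that span.

As to a further step of the class, take 3.7 kcal/mol off the value at B3LYP-D3(BJ)/def2-SVP, and the result estimates that step's reaction energy at ωB97M-V/def2-TZVP, give or take 1.7 kcal/mol (how far that span reaches from its median); that margin is on the change of level alone.

This step by the rule: -28.5 kcal/mol less 3.7 kcal/mol comes to -32.2 kcal/mol, against -32.8 kcal/mol at ωB97M-V/def2-TZVP; the two values lie 0.6 kcal/mol apart, inside the margin.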